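Which bonds have to be made and broken in `[H]/N=C(\O)[CH:2]=[CH2:3].C[NH:1][CH3:7]>>[H]/N=C(\O)[CH:2]([CH2:3][NH:1]C)[CH3:7]`?

What changes in this step is this: a carbon-carbon bond forms, a carbon-nitrogen bond forms, a carbon-nitrogen bond breaks and a carbon-carbon double bond becomes a single bond; the class of this step holds steps that start from two molecules, taken from a public data set and computed anew, that share one pattern of such changes with it. In the steps of one class the same bonds change and the same ones share an atom; the members have at most 10 non-hydrogen atoms.

Start with the labels: C7-C2 and N1-C3 have to form, C7-N1 has to break, and C2-C3 drops to a single bond. Now take each molecule in turn. The molecule `[H]/N=C(\O)[CH:2]=[CH2:3]` is a chain of three carbons. Its terminal carbon C3 is a methylene end with a double bond to C2, and C2 bears one hydrogen. The third carbon of the chain, joined to C2, carries a hydroxyl group and a double bond to a nitrogen that bears one hydrogen. The other molecule, `C[NH:1][CH3:7]`, is dimethylamine: N1 bears one hydrogen and two methyl groups, and C7 is the carbon of one of those methyl groups. At the saddle point C2, C3, N1 and C7 form a ring of four atoms. In the product `[H]/N=C(\O)[CH:2]([CH3:7])[CH2:3][NH:1]C`, C2 is a saturated carbon with the methyl group C7 as a new branch, and C3 is a methylene group linking C2 to N1, which now bears one hydrogen and one methyl group.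

On geometries from B3LYP-D3(BJ)/def2-SVP throughout: electronic energies in the gas phase, with barriers from the separated molecules. From B3LYP-D3(BJ)/def2-SVP to ωB97M-V/def2-TZVP this step's barrier goes from 58.3 kcal/mol to 65.5 kcal/mol: by +7.2 kcal/mol. Eight of ten of the 217 steps of its class computed alike show a move between +2.1 kcal/mol and +5.5 kcal/mol, with a median of +3.7 kcal/mol: this step lies over the upper end of that span. What carries over to a next step computed alike is the barrier at B3LYP-D3(BJ)/def2-SVP plus the class's median, with an allowance of 1.8 kcal/mol, as an estimate of the barrier at ωB97M-V/def2-TZVP: in the class itself that held for eight of ten or more of the steps. With nothing added this step's barrier at B3LYP-D3(BJ)/def2-SVP lies 7.2 kcal/mol from the one at ωB97M-V/def2-TZVP; the class's median brings it to 62.0 kcal/mol, which is 3.5 kcal/mol off: outside the allowance. This step belongs to the 217 steps counted.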